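Which bonds, named by their atom labels, must break and which must form when the ring on the left of `COC(=O)[C:9]1=[C:6](c2cccc(Cl)c2)[N:8](C)[C:5](=[O:1])[C:10]1=[O:3]>>COC(=O)[C:9](/[C:6](c1cccc(Cl)c1)=[N:8]/C)=[C:10]=[O:3].[C-:5]#[O+:1]` gives the two molecules on the right?

The step drawn here, read from left to right, is a loss of carbon monoxide from a pyrrole-2,3-dione to an imidoylketene.

N8-C5 and C5-C10 are the two bonds that break, and no bond forms between atoms that stand apart in the reactant. The reactant is a five-membered ring of N8, C5, C10, C9 and C6. Within that ring, C5 and C10 are neighbouring carbonyl carbons, C5 double-bonded to O1 and C10 double-bonded to O3, while C9 and C6 share a double bond. N8 carries a methyl group, C9 carries a methyl ester group, and C6 carries a phenyl ring with a chlorine meta to C6.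

Both breaking bonds end at C5, and this carbon leaves the ring with O1 as carbon monoxide, a two-atom molecule drawn with a triple bond, a formal negative charge on C5 and a formal positive charge on O1. The other product is an open chain, the imidoylketene. In it, N8-C6 rises to a double bond, C9-C6 drops to a single bond, and C10-C9 rises to a double bond. N8 now has two neighbours, C6 and the methyl carbon, and C6 is an imine carbon bearing the chlorinated phenyl ring. C10 also has two neighbours, C9 and O3, with a double bond to each. C9 is bonded to C10, C6 and the ester carbon.

A reaction energy is the difference between the separate, relaxed molecules of the two sides; the two levels differ in how the energy is computed, not in the structures: the geometries are those of B3LYP-D3(BJ)/def2-SVP; all energies are electronic energies in the gas phase.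

This step's reaction energy is 39.6 kcal/mol at B3LYP-D3(BJ)/def2-SVP and 28.6 kcal/mol at ωB97M-V/def2-TZVP, a shift of -11.0 kcal/mol.

For this class (226 counted steps), shifts run from -11.2 kcal/mol to -9.6 kcal/mol in eight cases of ten, with a median of -10.5 kcal/mol; this step is among those counted and lies inside that span.

On a further step of the class, the reaction energy at ωB97M-V/def2-TZVP is estimated as the one at B3LYP-D3(BJ)/def2-SVP less 10.5 kcal/mol, with a margin of 0.9 kcal/mol, that span's farthest reach from its median; that margin is on the change of level alone.

On this step: 39.6 kcal/mol less 10.5 kcal/mol gives 29.1 kcal/mol, where ωB97M-V/def2-TZVP gives 28.6 kcal/mol; the difference, 0.5 kcal/mol, is inside the margin.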